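Student: What happens to this anion along the reaction path, bond by bond?

Tutor: Let us begin at the reactant end, with the reaction as drawn: `CC(=O)c1ccc([C:1](C)(C)[C:6](=[O:3])[N-:8][Br:4])cc1>>CC(=O)c1ccc([C:1](C)(C)[N:8]=[C:6]=[O:3])cc1.[Br-:4]`. As drawn, from left to right, this step is a Hofmann rearrangement of an N-haloamide anion to an isocyanate and a halide ion. Now read the left side patiently, atom by atom. C1 carries two methyl groups and a benzene ring, and that ring has an acetyl group at the position opposite C1. C1 is also joined to C6, the carbonyl carbon, which holds O3 as its carbonyl oxygen and N8 as its nitrogen. N8 bears the formal negative charge and the bromine atom Br4.

Now compare the right side. C1 stands on N8 there, so C1-N8 forms. C1 and C6 are no longer joined, so C1-C6 breaks. Br4 stands alone as `[Br-:4]`, so N8-Br4 breaks as well. C6 now sits between N8 and O3, and C6-N8 rises to a double bond.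

We need two conventions for the walk along the path. To begin with, unless something else is named, an energy here is an electronic energy at B3LYP-D3(BJ)/ma-def2-SVP (with p functions on hydrogen) in a conductor-like polarizable continuum model of water and a barrier is counted from the minimum at the reactant end of the path; the geometries were optimised in that medium too. Likewise, by bond order is meant the Wiberg bond order in the IAO basis.

Keep your eye on C1, N8 and Br4, and on the carbon C6 that C1 is attached to. At 3% of the stretch of the path in which the bonds change, the electronic energy at B3LYP-D3(BJ)/ma-def2-SVP (with p functions on hydrogen) in a conductor-like polarizable continuum model of water is 5.4 kcal/mol above the minimum at the reactant end of the path, with C1-N8 at 2.41 Å (bond order 0.03), C1-C6 at 1.63 Å (0.81), N8-Br4 at 2.14 Å (0.82).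

Where does the transition state lie on this stretch? The transition state comes at 33% of the stretch of the path in which the bonds change. Look at the same atoms, C1, C6, N8 and Br4, at that place: at 33% of the stretch of the path in which the bonds change, the electronic energy at B3LYP-D3(BJ)/ma-def2-SVP (with p functions on hydrogen) in a conductor-like polarizable continuum model of water is 13.5 kcal/mol above the minimum at the reactant end of the path, with C1-N8 at 2.27 Å (bond order 0.19), C1-C6 at 1.86 Å (0.48), N8-Br4 at 2.48 Å (0.37). At 33% of that stretch the path is not yet at its end: the energy there lies 58.6 kcal/mol above the minimum at the product end of the path. The step comes with a -45.1 kcal/mol reaction energy between the minima at the two ends of the path, in electronic energy at B3LYP-D3(BJ)/ma-def2-SVP (with p functions on hydrogen) in a conductor-like polarizable continuum model of water.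

How high is the climb to the transition state? The climb comes out as a barrier that comes to 13.5 kcal/mol above the minimum at the reactant end of the path, in electronic energy at B3LYP-D3(BJ)/ma-def2-SVP (with p functions on hydrogen) in a conductor-like polarizable continuum model of water. Beside it stands a barrier that comes to 19.9 kcal/mol above the minimum at the reactant end of the path, in electronic energy at ωB97M-V/def2-TZVP//B3LYP-D3(BJ)/ma-def2-SVP (with p functions on hydrogen) in a conductor-like polarizable continuum model of water.

Now for your question on the bonds. Do they change together or one after the other? Along the path C1-N8 lags behind N8-Br4, and along the path C1-N8 lags behind C1-C6. Where on the stretch does each of the three drawn bonds reach its midpoint? N8-Br4 is half changed at 29% of the stretch of the path in which the bonds change, C1-C6 is half changed at 35% of that stretch, and C1-N8 is half changed at 63% of that stretch. As a plain statement about the whole path, the path runs in one stage.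

How far have the bond changes come at the transition state? Judged by how far the bond changes have come at the transition state, 41% on average (under 40% early, over 60% late), the transition state is central; the per cent of the stretch says where it lies on the way, which is another measure. And which has come further at that saddle point, the forming C1-N8 or the breaking N8-Br4? At the transition state, C1-N8 is less advanced than N8-Br4.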